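Which bonds change when this molecule rearranges, and what stands on each side of the step?

Begin with the groups at the reacting atoms in `CCC/[N:7]=[C:8](\C)[O:6][c:4]1ccccc1>>CCC[N:7]([C:8](C)=[O:6])[c:4]1ccccc1`. The step drawn here, read from left to right, is a Chapman rearrangement.

On the left stands an aryl imidate. C4, a carbon of the phenyl ring, carries O6, an oxygen bound to two carbons, and its second partner is C8. C8 bears a methyl group and is doubly bonded to N7. N7 carries a propyl group, so its neighbours on this side are C8 and a carbon of that propyl group. None of O6, N7 and C8 carries a hydrogen.

On the right stands an amide. N7 has three carbon neighbours here: a carbon of the propyl group, the phenyl carbon C4 and C8, the carbon of an acetyl group. O6 is now a carbonyl oxygen, bound to C8 alone.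

Reading across from left to right, the new bond C4-N7 forms and C4-O6 breaks: C4 passes from O6 to N7. Between the other atoms, O6-C8 rises to a double bond, and C8-N7 drops to a single bond.

By reaction energy is meant the difference between the reactant and the product, each at its lowest located minimum; only the level of the energy changes: the geometries are those of B3LYP-D3(BJ)/def2-SVP; all energies are electronic energies in the gas phase. At B3LYP-D3(BJ)/def2-SVP this step's reaction energy is -22.2 kcal/mol; at B3LYP-D3(BJ)/def2-TZVP it is -21.8 kcal/mol, a shift of +0.4 kcal/mol. Within the class, over 151 counted steps, shifts run from +0.2 kcal/mol to +1.6 kcal/mol in eight cases of ten, with a median of +1.0 kcal/mol; this step is among those counted and lies inside that span. Given a further step of the class, the reaction energy at B3LYP-D3(BJ)/def2-TZVP is estimated as the one at B3LYP-D3(BJ)/def2-SVP plus 1.0 kcal/mol; the margin is 0.8 kcal/mol, that span's farthest reach from its median; the margin is on the shift between the two levels alone, not on how accurate either level is. For this step the rule yields -22.2 kcal/mol plus 1.0 kcal/mol, that is -21.2 kcal/mol; at B3LYP-D3(BJ)/def2-TZVP the calculation gives -21.8 kcal/mol, a gap of 0.6 kcal/mol, inside the margin.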